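`C[C:2]1(C)[C:7](=O)[CH:6]=[C:5]1N`

Two methyl groups sit on C2, an amino group on C5, one hydrogen on C6 and a carbonyl oxygen on C7, in the step `C[C:2]1(C)[C:7](=O)[CH:6]=[C:5]1N>>C[C:2](C)=[C:5](N)[CH:6]=[C:7]=O`. The steps of its class are taken from two public data sets and computed anew: those in which the same pattern of bonds between the same elements forms, breaks and changes in order.

What is the starting molecule? It is a cyclobutenone, `C[C:2]1(C)[C:7](=O)[CH:6]=[C:5]1N`, with a ring of four carbons: C2, C7, C6 and C5 in that order. The ring's one double bond joins C5 and C6. C7 is the ketone carbon, bonded to C2 and C6. C2 carries no hydrogen; its four bonds go to the two methyl groups, to C7 and to C5.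

What stands on either side of the bond that breaks? On one side is C2, with its two methyl groups, and next to it C5, which carries the amino group. On the other side is C7, with its oxygen, and next to it C6, which carries the hydrogen.

Which bonds change? All four bonds of the ring take part. C2-C7 breaks. C2-C5 rises to a double bond, C5-C6 drops to a single bond, and C7-C6 rises to a double bond. No bond forms between atoms that were unbonded in the reactant.

What shape do the reacting atoms take at the saddle point? C2, C5, C6 and C7 form a ring of four atoms there.

What is the product? It is an open-chain vinylketene, `C[C:2](C)=[C:5](N)[CH:6]=[C:7]=O`. Its ketene carbon C7 now bears two double bonds, one to oxygen and one to C6, and C2 is now an alkene carbon. Reactant and product are isomers, and neither structure has a formal charge on any atom.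

Barriers from the minimum at the reactant end of the path, in electronic energy, in the gas phase, on geometries optimised at B3LYP-D3(BJ)/def2-SVP. This step's barrier is 27.2 kcal/mol at B3LYP/def2-SVP and 26.8 kcal/mol at B3LYP-D3(BJ)/def2-SVP: it moves by -0.4 kcal/mol. That move has a median of -0.4 kcal/mol in its class (40 steps computed alike) and runs from -0.7 kcal/mol to -0.1 kcal/mol in eight of ten: this step lies inside that span. Add the class's median to a barrier at B3LYP/def2-SVP: in eight of ten or more of these steps the sum lay within 0.3 kcal/mol of the barrier at B3LYP-D3(BJ)/def2-SVP; on a next step of the class allow for as much. For this step too the sum came within the allowance: 26.8 kcal/mol, 0.0 kcal/mol from its barrier at B3LYP-D3(BJ)/def2-SVP; with nothing added the two barriers lie 0.4 kcal/mol apart; this step is itself among the 40 steps counted.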